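A forecaster saw the structures, the bonds that change, the level and the medium, and it saw no number of the calculation. The reaction as drawn is `c1(ccc(OC)cc1)C(=O)c1cc(n[c:7](c1)[Cl:5])SC.c1[n-:8]ncc1>>CSc1n[c:7](cc(c1)C(c1ccc(OC)cc1)=O)-[n:8]1cccn1.[Cl-:5]`.

The drawing shows an attack by an anion at an aromatic carbon that carries a halogen.

The central ring of the substrate has six atoms, one of them nitrogen, and it also carries a methylthio group and an aroyl ketone. The chlorine sits on C7, and the pyrazolide brings its charged nitrogen N8. C7-N8 forms and C7-Cl5 breaks.

The forecaster thought that the ring nitrogen next to C7 would take up the negative charge as N8 added. The forecaster reasoned that a ketone meta to C7 could help only through its inductive pull. The forecaster judged the pyrazolide a moderate nucleophile because two nitrogens would share its charge. It assumed that chloride would leave easily and that any adduct would be shallow. The forecaster expected one transition state with a partly tetrahedral C7. It judged that C7-N8 would be substantially advanced there but incomplete, and that C7-Cl5 would be clearly stretched. The forecaster argued that the two partners would attract each other in the gas phase and that part of this attraction would be lost at the saddle point. It concluded that the barrier would come from this lost attraction and from the limited help of the ketone.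

OrbMol v2 (a neural network potential) provided both geometries and energies. For this step, barriers start from the two partners' complex, as gas-phase free energy (298 K, 1 atm, low modes treated after Grimme).

How high is the climb? For this attack the computation gives a barrier that comes to 13.5 kcal/mol. The blind guess of 16.0 kcal/mol for the barrier lies 2.5 kcal/mol over the calculated value. The whole step has a reaction energy of -31.3 kcal/mol from start to end of the path, with the products still together as one complex. The barrier starts from one arrangement and conformer of the partners, and a lower one is not ruled out.

Now the geometry, bond by bond. Charges and Wiberg bond orders are those of GFN2-xTB.

Take the new bond, C7-N8. The finished bond shows C7-N8 measuring 1.40 Å at the product end of the path. That same pair of atoms has a C7-N8 bond order of 0.41 in the transition structure and C7-N8 at 1.95 Å at the saddle point. The forecast of 1.83 Å for C7-N8 is 0.12 Å shorter than the calculated value.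

The other bond to look at is C7-Cl5, the one that breaks. The substrate shows C7-Cl5 at 1.75 Å at the path's reactant end. The same pair of atoms has a C7-Cl5 bond order of 0.90 at the transition state and C7-Cl5 at 1.79 Å at the saddle. The forecast of 2.15 Å for C7-Cl5 is 0.36 Å longer than the calculated value. The potential mimics ωB97M-V/def2-TZVPD. A fit to DFT on steps of this kind lowered the energy of the saddle point by three tenths of a kcal/mol.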